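The bonds to make and break stand in this drawing, `C[BH-:4](C)[N+:8](c1ccco1)=[CH2:1]>>C[B:4](C)[N:8](c1ccco1)[CH3:1]`: H4-C1 forms and B4-H4 breaks. As drawn, from left to right, this step is a hydride shift from boron to carbon in the Lewis adduct of a borane and an imine. The step starts from the Lewis adduct of the borane and the imine, and the B-N bond stays; the saddle point and the path are computed here for that adduct alone, in the gas phase.

Let us read the left side slowly. B4 carries two methyl groups and H4, and it is bonded to N8. N8 carries the furan ring and is double-bonded to C1, the methylene end. B4 bears the formal minus charge, N8 the formal plus. On the right side both formal charges are gone, C1 is a methyl carbon holding the former H4, and C1-N8 drops to a single bond.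

We locate the saddle point and the minima on both sides at B3LYP-D3(BJ)/def2-SVP, and every other level on our board is a single point on those geometries. Two things are open. How high is the saddle point, and what is the energy gap between the two ends of the path? And how far do those two numbers differ from one level to another?

Unless something else is named, an energy here is an electronic energy at B3LYP-D3(BJ)/def2-SVP in the gas phase and a barrier is counted from the reactant at its lowest located minimum. Starting with the climb to the saddle point, the calculation gives a barrier that comes to 23.5 kcal/mol in electronic energy above the reactant at its lowest located minimum at B3LYP-D3(BJ)/def2-SVP in the gas phase. For the two ends of the path we write down a reaction energy of -37.3 kcal/mol in electronic energy between the reactant and the product, each at its lowest located minimum at B3LYP-D3(BJ)/def2-SVP in the gas phase.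

Staying with one functional, we turn to the dispersion term, and the single point carries a barrier that comes to 23.7 kcal/mol in electronic energy above the reactant at its lowest located minimum at B3LYP/def2-SVP//B3LYP-D3(BJ)/def2-SVP in the gas phase. Beside it we note a reaction energy of -37.9 kcal/mol in electronic energy between the reactant and the product, each at its lowest located minimum at B3LYP/def2-SVP//B3LYP-D3(BJ)/def2-SVP in the gas phase. At B3LYP-D3(BJ)/def2-SVP, in electronic energy, the D3(BJ) dispersion term moves the barrier, counted from the reactant at its lowest located minimum, by 0.2 kcal/mol: the two values count as about the same.

Now we change the basis set on that functional, and the board receives a barrier that comes to 23.8 kcal/mol in electronic energy above the reactant at its lowest located minimum at B3LYP-D3(BJ)/6-31G(d)//B3LYP-D3(BJ)/def2-SVP in the gas phase. Next to it goes a reaction energy of -36.4 kcal/mol in electronic energy between the reactant and the product, each at its lowest located minimum at B3LYP-D3(BJ)/6-31G(d)//B3LYP-D3(BJ)/def2-SVP in the gas phase. Going from B3LYP-D3(BJ)/def2-SVP to B3LYP-D3(BJ)/6-31G(d)//B3LYP-D3(BJ)/def2-SVP, in electronic energy in the gas phase, moves the barrier, counted from the reactant at its lowest located minimum, by 0.3 kcal/mol: the two values count as about the same.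

Another single point shares that basis set under a different functional, and here the calculation arrives at a barrier that comes to 23.6 kcal/mol in electronic energy above the reactant at its lowest located minimum at M06-2X/6-31G(d)//B3LYP-D3(BJ)/def2-SVP in the gas phase. Its partner on the board is a reaction energy of -38.4 kcal/mol in electronic energy between the reactant and the product, each at its lowest located minimum at M06-2X/6-31G(d)//B3LYP-D3(BJ)/def2-SVP in the gas phase. Going from B3LYP-D3(BJ)/def2-SVP to M06-2X/6-31G(d)//B3LYP-D3(BJ)/def2-SVP, in electronic energy in the gas phase, moves the barrier, counted from the reactant at its lowest located minimum, by 0.1 kcal/mol: the two values count as about the same.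

The remaining two single points share a third basis set. We begin with a barrier that comes to 21.4 kcal/mol in electronic energy above the reactant at its lowest located minimum at PBE0-D3(BJ)/def2-TZVP//B3LYP-D3(BJ)/def2-SVP in the gas phase, and we pair it with a reaction energy of -38.3 kcal/mol in electronic energy between the reactant and the product, each at its lowest located minimum at PBE0-D3(BJ)/def2-TZVP//B3LYP-D3(BJ)/def2-SVP in the gas phase. Going from B3LYP-D3(BJ)/def2-SVP to PBE0-D3(BJ)/def2-TZVP//B3LYP-D3(BJ)/def2-SVP, in electronic energy in the gas phase, lowers the barrier, counted from the reactant at its lowest located minimum, by 2.1 kcal/mol. The final entry on the board is a barrier that comes to 22.3 kcal/mol in electronic energy above the reactant at its lowest located minimum at ωB97M-V/def2-TZVP//B3LYP-D3(BJ)/def2-SVP in the gas phase, and under it we write a reaction energy of -39.3 kcal/mol in electronic energy between the reactant and the product, each at its lowest located minimum at ωB97M-V/def2-TZVP//B3LYP-D3(BJ)/def2-SVP in the gas phase. Going from B3LYP-D3(BJ)/def2-SVP to ωB97M-V/def2-TZVP//B3LYP-D3(BJ)/def2-SVP, in electronic energy in the gas phase, lowers the barrier, counted from the reactant at its lowest located minimum, by 1.2 kcal/mol.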